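Bonds to make and break, by label, all in this drawing: `c1cc([CH:6]=[CH2:10])co1.C[C:4](=[O:8])[O:3][OH:2]>>c1cc([C@H:6]2[CH2:10][O:2]2)co1.C[C:4]([OH:8])=[O:3]`. The step drawn here, read from left to right, is an epoxidation of an alkene by a peracid (the Prilezhaev reaction).

To make: C10-O2, C6-O2 and H2-O8, three new bonds. To break: O2-H2 and O2-O3, two bonds. Three more bonds keep their atoms and change in order: C10-C6 drops to a single bond, O3-C4 rises to a double bond, C4-O8 drops to a single bond.

Now the two molecules. The alkene is `[CH2:10]=[CH:6]c1ccoc1`: a five-membered furan ring with one ring oxygen and a vinyl group on a ring carbon. Going the short way round the ring, one carbon lies between that ring carbon and the ring oxygen. The vinyl group is C6 and C10, joined by the double bond. C6 is the inner carbon and bears one hydrogen and the furan ring. C10 is the methylene end and bears two hydrogens. The ring atoms carry no labels, and none of their bonds is on my list of changes.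

The peracid is `C[C:4](=[O:8])[O:3][OH:2]`, peracetic acid. C4 bears a methyl group, O8 by a double bond, and O3 by a single bond. O3 is joined to O2, and O2 bears H2, so O2 is the outer oxygen of the peroxide chain. That outer oxygen is the atom the alkene receives: O2 gives up both O3 and H2 and ends up bonded to both alkene carbons. H2 ends up on O8, the carbonyl oxygen of the peracid. The methyl group on C4 stays where it is.

New in the products: `c1cc([C@H:6]2[CH2:10][O:2]2)co1` has a three-membered epoxide ring of C6, C10 and O2, drawn with a defined configuration at C6, and the furan ring is intact. The other product, `C[C:4](=[O:3])[OH:8]`, is acetic acid, with O3 as its carbonyl oxygen and O8 as its hydroxyl oxygen.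

B3LYP-D3(BJ)/def2-SVP for energies, geometries and harmonic frequencies alike, ideal gases at 298.15 K and 1 atm each; in this class two molecules meet at the saddle point, and barriers count from the separated molecules. A Gibbs free energy of activation adds to the electronic barrier the changes in zero-point energy, thermal enthalpy and, times minus the temperature, entropy. In electronic energy 11.9 kcal/mol, in free energy 22.8 kcal/mol: this reaction's correction comes to +10.9 kcal/mol. The entropy term alone comes to +10.9 kcal/mol: at the saddle point two molecules move as one unit, and free motion has turned into vibration. 177 reactions counted for the class: a median correction of +10.8 kcal/mol, four in five between +10.2 kcal/mol and +11.8 kcal/mol; here it lies inside that range. Among these reactions a correction of +10.8 kcal/mol brought the electronic barrier to the one in free energy, within a margin of 1.0 kcal/mol, in at least four cases in five. 11.9 kcal/mol plus 10.8 kcal/mol makes 22.7 kcal/mol; computed: 22.8 kcal/mol; the gap, 0.1 kcal/mol, lies inside the margin.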